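In `C[C@H]1[C@H](C(=O)N(C)C)[C@@H:2]2[CH:8]=[CH:5][C@H:6]1[C:3](=O)[O:7]2`, C2 carries the bridging oxygen O7 and stands next to the ring carbon with the dimethylamide group. C6 carries the carbonyl carbon C3 and stands next to the ring carbon with the methyl group. C8 and C5, joined by a double bond, link C2 to C6 on one side of the ring. O7 and C3 are bonded to each other, so a two-atom bridge spans C2 and C6.

The step as drawn is `C[C@H]1[C@H](C(=O)N(C)C)[C@@H:2]2[CH:8]=[CH:5][C@H:6]1[C:3](=O)[O:7]2>>O=[C:3]=[O:7].C[C@H]1[C@H](C(=O)N(C)C)[CH:2]=[CH:8][CH:5]=[CH:6]1`.

As drawn, from left to right, this step is a retro-Diels-Alder loss of carbon dioxide from the bicyclic adduct of a 2-pyrone and an alkene.

Two bonds break, C6-C3 and C2-O7. C6-C5, C8-C2 and O7-C3 each rise to a double bond, and C5-C8 drops to a single bond.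

What should one expect from these structures? The forecaster expected one stage, with a single transition state and no intermediate. It reasoned that C2-O7 would be the weaker and more polarizable bond, with help at C2 from the neighbouring double bond between C8 and C5. C2-O7 should stretch ahead of C6-C3, and the stronger C6-C3 should lag behind. The forecaster reasoned that the barrier would arise from both bonds having to weaken at once, before any gain from carbon dioxide and the conjugated diene. It judged that the transition state should lie near the middle of the path.

For the path, energies are given in electronic energy at B3LYP-D3(BJ)/def2-SVP in the gas phase, unless something else is named, and a barrier is counted from the minimum at the reactant end of the path. For the bonds, by bond order is meant the Wiberg bond order in the IAO basis, by charge the IAO charge.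

How many stages does the path have? The blind forecast that the path would run in one stage holds: the path has a single stage.

How long are C6-C3 and C2-O7 near the reactant end? 3% into the stretch of the path in which the bonds change, the electronic energy at B3LYP-D3(BJ)/def2-SVP in the gas phase stands at 9.6 kcal/mol above the minimum at the reactant end of the path; C6-C3 is 1.53 Å long (bond order 0.93), C2-O7 is 1.64 Å long (0.81).

Where does the transition state lie on the way? The transition state lies at 51% of the stretch of the path in which the bonds change. The blind forecast that the transition state would be central holds: judged by how far the bond changes have come at the transition state, 53% on average (under 40% early, over 60% late), the transition state is central; the per cent of the stretch says where it lies on the way, which is another measure.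

Do C2-O7 and C6-C3 change together or one after the other? The blind forecast that C2-O7 would change before C6-C3 along the path holds: along the path C6-C3 lags behind C2-O7. Counted by bond, C2-O7 is half changed at 37% of the stretch of the path in which the bonds change, and C6-C3 is half changed at 60% of that stretch. C2-O7 is further along than C6-C3 at the transition state.

How high is the barrier? The calculation gives a 38.3 kcal/mol barrier in electronic energy above the minimum at the reactant end of the path at ωB97M-V/def2-TZVP//B3LYP-D3(BJ)/def2-SVP in the gas phase. The path itself carries a 31.2 kcal/mol barrier in electronic energy above the minimum at the reactant end of the path at B3LYP-D3(BJ)/def2-SVP in the gas phase. The blind forecast of 31.0 kcal/mol for the barrier in electronic energy above the minimum at the reactant end of the path at B3LYP-D3(BJ)/def2-SVP in the gas phase came out 0.2 kcal/mol too low, which counts as a hit.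

How do C6-C3 and C2-O7 stand on the far side of the transition state? 98% into the stretch of the path in which the bonds change, the electronic energy at B3LYP-D3(BJ)/def2-SVP in the gas phase stands at 10.7 kcal/mol above the minimum at the reactant end of the path; C6-C3 is 2.38 Å long (bond order 0.09), C2-O7 is 2.52 Å long (0.02).

The point at 98% of that stretch is not the path's end: its energy stands 19.1 kcal/mol above the minimum at the product end of the path. The step has a reaction energy of -8.4 kcal/mol in electronic energy between the minima at the two ends of the path at B3LYP-D3(BJ)/def2-SVP in the gas phase.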